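Which bonds change when these two ketenes combine, and what barrier does the step carry in two calculations on one set of geometries? In `CC[C:7](C)=[C:8]=O`, C7 bears an ethyl group and a methyl group and has a double bond to C8, and C8 has a double bond to its oxygen and carries no other group. In `[O:3]=[C:4]=CBr`, C4 has a double bond to O3 and a double bond to an unlabelled carbon, and that carbon bears one bromine and one hydrogen. The reaction as drawn is `CC[C:7](C)=[C:8]=O.BrC=[C:4]=[O:3]>>CC[C@@:7]1(C)[C:8](=O)[O:3]/[C:4]1=C\Br`. The step drawn here, read from left to right, is a [2+2] cycloaddition of two ketenes to a 4-alkylidene beta-lactone (the diketene type). Two bonds form, and both run between the two molecules. C7-C4 forms between the carbon that holds the ethyl and methyl groups and the carbon that holds O3. C8-O3 forms, which joins the oxygen of the bromine-bearing ketene to the carbon next to C7. C7-C8 drops to a single bond, and C4-O3 drops to a single bond. New in the product is a four-membered ring of C7, C8, O3 and C4. In that ring C7 bears the ethyl group and the methyl group and is drawn as a stereocentre of one configuration. C8 is the carbonyl carbon of the lactone, with its double bond to oxygen intact. O3 links C8 to C4. C4 carries an exocyclic double bond to the carbon with the bromine and the hydrogen. Barriers from the separated molecules, in electronic energy, in the gas phase, on geometries optimised at B3LYP-D3(BJ)/def2-SVP. Between B3LYP-D3(BJ)/def2-SVP and B3LYP-D3(BJ)/def2-TZVP this step's barrier moves by +2.1 kcal/mol: from 9.8 kcal/mol to 11.9 kcal/mol. Its class, 266 steps computed alike, has a median of +2.5 kcal/mol for that change, with eight of ten from +1.2 kcal/mol to +3.4 kcal/mol: this step lies inside that span. A next step of this class computed alike: its barrier at B3LYP-D3(BJ)/def2-SVP plus the class's median, give or take 1.3 kcal/mol, is what to expect at B3LYP-D3(BJ)/def2-TZVP: it held in eight of ten or more of these steps. For this step too the sum came within the allowance: 12.3 kcal/mol, 0.4 kcal/mol from its barrier at B3LYP-D3(BJ)/def2-TZVP.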